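In `COC(=O)[N-:4]/[N+:9](C)=[N:7]/C` the end atom N4 carries the ester group, the middle atom N9 a methyl group, and the other end atom N7 a second methyl group. In `C1[CH:1]=[CH:5]1` C1 and C5 are the two alkene carbons, closed into a three-membered ring by a methylene group. The step as drawn is `COC(=O)[N-:4]/[N+:9](C)=[N:7]/C.C1[CH:1]=[CH:5]1>>COC(=O)[N:4]1[N:9](C)[N:7](C)[C@H:1]2C[C@@H:5]12`.

As drawn, from left to right, this step is a 1,3-dipolar cycloaddition of an azimine to an alkene.

Which bonds change? Two bonds form, N7-C1 and N4-C5. C1-C5 drops to a single bond, and N7-N9 drops to a single bond. The product holds a five-membered ring of N4, N9, N7, C1 and C5, fused to the three-membered ring. The saddle point here is the exo one, with a ring of five reacting atoms.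

How high should the climb be, and how far down should the step lead? From the structures one would expect a ready reaction, since the double bond of the small ring should be an exceptional partner. The forecaster reasoned that the ester group on N4 should draw charge from that end and raise the barrier a little. It expected a large release of energy from the loss of the double bond. It also thought that nitrogen-carbon bond formation and three adjacent nitrogens with repelling lone pairs would make that release smaller than in a purely carbon-based case.

What does the calculation say of the climb? For all that comes next, the level is ωB97M-V/def2-TZVP//B3LYP-D3(BJ)/def2-SVP in the gas phase and the energies are given in electronic energy, unless something else is named; a barrier is counted from the separated molecules. The saddle point stands at a barrier in electronic energy above the separated molecules at ωB97M-V/def2-TZVP//B3LYP-D3(BJ)/def2-SVP in the gas phase that comes to 3.3 kcal/mol. As to its height, the blind forecast of 11.0 kcal/mol for the barrier in electronic energy above the separated molecules at ωB97M-V/def2-TZVP//B3LYP-D3(BJ)/def2-SVP in the gas phase came out 7.7 kcal/mol too high.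

What does the choice of energy do to that number? The first correction, zero-point energy, brings a barrier in electronic energy with zero-point energy above the separated molecules at ωB97M-V/def2-TZVP//B3LYP-D3(BJ)/def2-SVP in the gas phase that comes to 4.7 kcal/mol. Next comes a barrier in enthalpy above the separated molecules at ωB97M-V/def2-TZVP//B3LYP-D3(BJ)/def2-SVP in the gas phase that comes to 3.9 kcal/mol. Then stands a barrier in free energy (harmonic, 1 atm) above the separated molecules at ωB97M-V/def2-TZVP//B3LYP-D3(BJ)/def2-SVP in the gas phase that comes to 17.3 kcal/mol. The low-mode treatment brings a barrier in free energy (low modes after Grimme, 1 atm) above the separated molecules at ωB97M-V/def2-TZVP//B3LYP-D3(BJ)/def2-SVP in the gas phase that comes to 17.2 kcal/mol.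

The standard state is the reference concentration of each dissolved species to which a free energy is referred. The molar standard state brings a barrier in free energy (harmonic, 1 M) above the separated molecules at ωB97M-V/def2-TZVP//B3LYP-D3(BJ)/def2-SVP in the gas phase that comes to 15.4 kcal/mol. The two choices at once bring a barrier in free energy (low modes after Grimme, 1 M) above the separated molecules at ωB97M-V/def2-TZVP//B3LYP-D3(BJ)/def2-SVP in the gas phase that comes to 15.3 kcal/mol.

Where does the count begin? The calculation also has a barrier in electronic energy above the complex of the two partners at ωB97M-V/def2-TZVP//B3LYP-D3(BJ)/def2-SVP in the gas phase that comes to 8.6 kcal/mol. Counted from the complex of the two partners the barrier in electronic energy at B3LYP-D3(BJ)/def2-SVP in the gas phase is 7.3 kcal/mol higher than counted from the separated molecules. The depth of the complex is no sharp number here: in a double-zeta basis close partners borrow each other's basis functions, and that lowers both the complex and the transition state by a few kcal/mol against the separated molecules.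

Where does the step lead? The path ends with a reaction energy of -58.7 kcal/mol in electronic energy between the minima at the two ends of the path at ωB97M-V/def2-TZVP//B3LYP-D3(BJ)/def2-SVP in the gas phase. The step shows a reaction energy of -54.6 kcal/mol in electronic energy between the minima at the two ends of the path at B3LYP-D3(BJ)/def2-SVP in the gas phase. The molecules reach a reaction energy of -70.7 kcal/mol in electronic energy between the separate, relaxed molecules of the two sides at ωB97M-V/def2-TZVP//B3LYP-D3(BJ)/def2-SVP in the gas phase. The blind forecast of -47.0 kcal/mol for the reaction energy in electronic energy between the separate, relaxed molecules of the two sides at ωB97M-V/def2-TZVP//B3LYP-D3(BJ)/def2-SVP in the gas phase came out 23.7 kcal/mol too high.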